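Start with what sits on the reacting atoms. In the diene `[CH2:7]=[CH:3][C:8](=[CH2:5])C(F)(F)F` the trifluoromethyl group stands on the inner carbon C8, which is flanked by the methylene end C5 and by C3, and C3 carries the other methylene end, C7. In the aldehyde `[O:1]=[CH:2]c1cccs1` the carbonyl carbon C2 is attached directly to a thiophene ring, and O1 is the carbonyl oxygen. To reach `FC(F)(F)[C:8]1=[CH:3][CH2:7][O:1][C@@H:2](c2cccs2)[CH2:5]1`, C5-C2 forms and C7-O1 forms. C8-C3 rises to a double bond, while C5-C8 drops to a single bond, C3-C7 drops to a single bond and C2-O1 drops to a single bond. The reacting atoms form a ring of six atoms at the transition state, and the approach treated is the endo one.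

From the structures alone, the forecaster reasoned that a carbonyl group should be a reluctant partner because its pi bond is strong and polar. It reasoned that the trifluoromethyl group pulls electron density out of the diene, so the pairing with the aldehyde would be still harder. The thiophene ring was expected to help a little at C2. For the energy released, the forecaster argued that the diene and the aldehyde would each give up conjugation, so the reaction should pay back less than an all-carbon case.

Before any energy, the convention: the level is ωB97M-V/def2-TZVP//B3LYP-D3(BJ)/def2-SVP in the gas phase and the energies are given in electronic energy, unless something else is named; a barrier is counted from the separated molecules. For this saddle point the calculation gives a barrier of 25.9 kcal/mol in electronic energy above the separated molecules at ωB97M-V/def2-TZVP//B3LYP-D3(BJ)/def2-SVP in the gas phase. On the height of the climb, the blind forecast of 30.0 kcal/mol for the barrier in electronic energy above the separated molecules at ωB97M-V/def2-TZVP//B3LYP-D3(BJ)/def2-SVP in the gas phase lies 4.1 kcal/mol over the calculated value. The product side comes out with a reaction energy of -25.8 kcal/mol in electronic energy between the separate, relaxed molecules of the two sides at ωB97M-V/def2-TZVP//B3LYP-D3(BJ)/def2-SVP in the gas phase. The blind forecast of -14.0 kcal/mol for the reaction energy in electronic energy between the separate, relaxed molecules of the two sides at ωB97M-V/def2-TZVP//B3LYP-D3(BJ)/def2-SVP in the gas phase lies 11.8 kcal/mol over the calculated value.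

The same saddle point can be quoted from another starting point. The two molecules form a complex on the way in, and from there one finds a barrier of 29.7 kcal/mol in electronic energy above the complex of the two partners at ωB97M-V/def2-TZVP//B3LYP-D3(BJ)/def2-SVP in the gas phase.

Next comes the level of theory, with the geometries left untouched: keeping the structures of the saddle point and of the minima on both sides as B3LYP-D3(BJ)/def2-SVP gave them, the barrier in electronic energy above the separated molecules in the gas phase is 19.8 kcal/mol at B3LYP-D3(BJ)/def2-SVP, 24.0 kcal/mol at M06-2X/6-311+G(d,p), 21.4 kcal/mol at PBE0-D3(BJ)/def2-TZVP, 23.4 kcal/mol at ωB97X-D/def2-SVP and 25.9 kcal/mol at ωB97M-V/def2-TZVP. Against the level of the geometry itself, in electronic energy in the gas phase, the change from B3LYP-D3(BJ)/def2-SVP to PBE0-D3(BJ)/def2-TZVP//B3LYP-D3(BJ)/def2-SVP raises the barrier, counted from the separated molecules, by 1.6 kcal/mol. For two other functionals, in electronic energy in the gas phase, the change from B3LYP-D3(BJ)/def2-SVP to ωB97X-D/def2-SVP//B3LYP-D3(BJ)/def2-SVP raises the barrier, counted from the separated molecules, by 3.6 kcal/mol, and in electronic energy in the gas phase, the change from B3LYP-D3(BJ)/def2-SVP to M06-2X/6-311+G(d,p)//B3LYP-D3(BJ)/def2-SVP raises the barrier, counted from the separated molecules, by 4.2 kcal/mol.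

The medium is the remaining setting. For toluene, going from the gas phase to the SMD (solvation model based on density) continuum model of toluene at B3LYP-D3(BJ)/def2-SVP, in electronic energy, moves the barrier, counted from the separated molecules, by 0.9 kcal/mol, which counts as about the same. For acetonitrile, going from the gas phase to a conductor-like polarizable continuum model of acetonitrile at B3LYP-D3(BJ)/def2-SVP, in electronic energy, raises the barrier, counted from the separated molecules, by 1.7 kcal/mol.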